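`C[C@@H]1[C@@H](C(F)(F)F)[C@@H:2]2[C:6](=O)[O:7][C@H:5]1[CH:9]=[CH:4]2`

The bonds that have to go are C2-C6 and C5-O7, both broken in the step `C[C@@H]1[C@@H](C(F)(F)F)[C@@H:2]2[C:6](=O)[O:7][C@H:5]1[CH:9]=[CH:4]2>>O=[C:6]=[O:7].C[C@@H]1[C@@H](C(F)(F)F)[CH:2]=[CH:4][CH:9]=[CH:5]1`. The step drawn here, read from left to right, is a retro-Diels-Alder loss of carbon dioxide from the bicyclic adduct of a 2-pyrone and an alkene.

In the reactant, C2 and C5 are the two bridgehead carbons of a bicyclic skeleton, and three bridges of two atoms each run between them. One bridge is the ester unit, with C6 bonded to C2 and O7 bonded to C5, and C6 also carries the carbonyl oxygen. A second bridge is the alkene, with C4 bonded to C2 and C9 bonded to C5. The third bridge is saturated: the carbon bonded to C2 bears the trifluoromethyl group, and the carbon bonded to C5 bears the methyl group. C6 leaves with both of its oxygens as `O=[C:6]=[O:7]`, so O7-C6 rises to a double bond. What stays behind is the six-membered ring of `C[C@H]1[CH:5]=[CH:9][CH:4]=[CH:2][C@@H]1C(F)(F)F`, in which C2-C4 rises to a double bond, C9-C5 rises to a double bond, and C4-C9 drops to a single bond.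

The path has a single stage. What follows is electronic energy at B3LYP-D3(BJ)/def2-SVP in the gas phase, with each barrier counted from the minimum at the reactant end of the path, wherever nothing else is named. Charges are IAO charges and bond orders are Wiberg bond orders in the IAO basis. The two bonds to follow are C2-C6 and C5-O7. At C2 and C5, at 24% of the stretch of the path in which the bonds change, the electronic energy at B3LYP-D3(BJ)/def2-SVP in the gas phase is 21.6 kcal/mol above the minimum at the reactant end of the path, with C2-C6 at 1.58 Å (bond order 0.86), C5-O7 at 1.91 Å (0.62).

Where does the transition state lie? The transition state lies at 52% of the stretch of the path in which the bonds change. The atoms to look at there are again C2, C6, C5 and O7: at 52% of the stretch of the path in which the bonds change, the electronic energy at B3LYP-D3(BJ)/def2-SVP in the gas phase is 31.6 kcal/mol above the minimum at the reactant end of the path, with C2-C6 at 1.79 Å (bond order 0.58), C5-O7 at 2.21 Å (0.25). From the point at 52% of that stretch the energy has 39.2 kcal/mol yet to fall to the minimum at the product end of the path. The step as a whole comes to a -7.6 kcal/mol reaction energy between the minima at the two ends of the path, in electronic energy at B3LYP-D3(BJ)/def2-SVP in the gas phase.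

How high is the barrier of this step? The calculation finds a barrier of 31.6 kcal/mol above the minimum at the reactant end of the path, in electronic energy at B3LYP-D3(BJ)/def2-SVP in the gas phase. Beside it stands a barrier of 38.3 kcal/mol above the minimum at the reactant end of the path, in electronic energy at ωB97M-V/def2-TZVP//B3LYP-D3(BJ)/def2-SVP in the gas phase.

Do C2-C6 and C5-O7 change together or one after the other? Along the path C5-O7 changes before C2-C6. At what point of the stretch is each of them half changed? C5-O7 is half changed at 38% of the stretch of the path in which the bonds change, and C2-C6 is half changed at 60% of that stretch. How do the two breaking bonds stand against each other at the saddle point? At the transition state, C5-O7 is further along than C2-C6. Is the transition state early, central or late? Early or late is judged here by the bond orders: on average the two breaking bonds have come 55% of their way at the transition state (early under 40%, late over 60%), which makes it central; the place on the way, in per cent of the stretch, is a second measure.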